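The question is which bonds change in `C[O:8][CH:7](C)/[N:1]=[CH:9]\C>>C[O:8][CH:9](C)/[N:1]=[CH:7]/C`, how large the barrier of this step is at two levels of theory, and what its class allows for a next step. C9-O8 has to be made and C7-O8 has to be broken, while C9-N1 drops to a single bond and C7-N1 rises to a double bond. By its class are meant the steps of two public data sets, computed anew, that share its pattern of bonds formed, broken and changed in order between the same elements.

The reactant is an open chain with one nitrogen, N1, which bears no hydrogen and stands between two carbons. C9 is the imine carbon: it is doubly bonded to N1 and bears one hydrogen and one methyl group. C7 is a saturated carbon with four different neighbours: N1, O8, one methyl group and one hydrogen. O8 is the oxygen of a methoxy group, bonded to C7 and to its own methyl carbon. As drawn, the double bond between N1 and C9 has C7 and the methyl group of C9 on the same side.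

Four atoms take part in the change: C7, N1, C9 and O8. O8 is the one atom that changes partner, and it keeps its methyl group throughout. At the saddle point these four reacting atoms form a ring of four atoms.

The product has the new bond C9-O8 and the new double bond C7-N1: C9 now bears the methoxy group, and C7 is the imine carbon. This double bond has C9 and the methyl group of C7 on opposite sides. C7 and C9 each carry one methyl group and one hydrogen on both sides of the reaction, so reactant and product share one connectivity and are the two geometric isomers about the carbon-nitrogen double bond.

The geometries come from B3LYP-D3(BJ)/def2-SVP; the barriers, electronic energies in the gas phase, count from the minimum at the reactant end of the path. At M06-2X/def2-TZVP this step's barrier is 65.1 kcal/mol, at ωB97M-V/def2-TZVP 60.8 kcal/mol: a move by -4.3 kcal/mol. Eight of ten of the 72 steps of its class computed alike show a move between -4.5 kcal/mol and -2.5 kcal/mol, with a median of -3.7 kcal/mol: this step lies inside that span. What to allow for on a next step of this class computed alike: 1.2 kcal/mol around the barrier at M06-2X/def2-TZVP with the class's median added, as in eight of ten or more of these steps. On this step itself 65.1 kcal/mol with the median added gives 61.4 kcal/mol, 0.6 kcal/mol from the 60.8 kcal/mol at ωB97M-V/def2-TZVP: within that allowance; taken as it is, the barrier at M06-2X/def2-TZVP misses that at ωB97M-V/def2-TZVP by 4.3 kcal/mol; this step is itself among the 72 steps counted.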